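Notes to self on the ring contraction. At the saddle point the reacting atoms form a ring of five atoms, and every bond that changes belongs to the atoms labelled in `C1[C:2](=[NH2+:6])[NH:9]C[C@@:1]([O-:7])([OH:8])[CH2:4]1>>C1[C:2]([NH:9]C[C:1](=[O:7])[OH:8])([NH2:6])[CH2:4]1`.

Start from the reactant `C1[C:2](=[NH2+:6])[NH:9]C[C@@:1]([O-:7])([OH:8])[CH2:4]1`. It is a six-membered ring. C2 carries the exocyclic iminium nitrogen N6, drawn with the positive charge, and sits next to the ring nitrogen N9. Across the ring, C1 carries the negatively charged O7 and the hydroxyl oxygen O8, and it is joined to the methylene carbon C4. One further methylene links C4 to C2.

Now the product `C1[C:2]([NH:9]C[C:1](=[O:7])[OH:8])([NH2:6])[CH2:4]1`. The C4-C1 bond breaks. The C2-C4 bond forms. C2, C4 and the methylene between them are then all joined to each other, so a three-membered carbon ring closes, with C2 holding both the amino group N6 and the chain through N9. The double bond C2-N6 drops to a single bond, and N6 ends as a neutral amino group. The bond C1-O7 rises to a double bond, so C1 ends as the carbon of a carboxylic acid group at the end of the chain. Both formal charges are gone in the product as drawn.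

Saddle point and both minima were optimised at B3LYP-D3(BJ)/def2-SVP; the remaining levels are single points on those geometries. Questions I want answered for later use. How high is the climb at the level that gave the geometries? What does each of the remaining levels make of it? How many kilocalories does the number move when the level is changed?

Convention, said once: barriers are counted from the minimum at the reactant end of the path; unless something else is named they are given in electronic energy, in the gas phase, at B3LYP-D3(BJ)/def2-SVP.

For the barriers, the calculation gives the whole row: with the saddle point and the minima on both sides kept as optimised at B3LYP-D3(BJ)/def2-SVP, the barrier in electronic energy above the minimum at the reactant end of the path in the gas phase comes to 15.0 kcal/mol at B3LYP-D3(BJ)/def2-SVP, 15.9 kcal/mol at B3LYP/def2-SVP, 20.3 kcal/mol at M06-2X/def2-TZVP and 21.2 kcal/mol at ωB97M-V/def2-TZVP.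

Reaction energies next, same order of levels. At the geometries' own level the calculation gives a reaction energy in electronic energy between the minima at the two ends of the path at B3LYP-D3(BJ)/def2-SVP in the gas phase that comes to -17.1 kcal/mol. The next level gives a reaction energy in electronic energy between the minima at the two ends of the path at B3LYP/def2-SVP//B3LYP-D3(BJ)/def2-SVP in the gas phase that comes to -18.7 kcal/mol. Then comes a reaction energy in electronic energy between the minima at the two ends of the path at M06-2X/def2-TZVP//B3LYP-D3(BJ)/def2-SVP in the gas phase that comes to -17.6 kcal/mol. The fourth level gives a reaction energy in electronic energy between the minima at the two ends of the path at ωB97M-V/def2-TZVP//B3LYP-D3(BJ)/def2-SVP in the gas phase that comes to -15.7 kcal/mol.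

Now the shifts of the barrier against the geometries' own level. In electronic energy in the gas phase, the change from B3LYP-D3(BJ)/def2-SVP to B3LYP/def2-SVP//B3LYP-D3(BJ)/def2-SVP moves the barrier, counted from the minimum at the reactant end of the path, by 0.9 kcal/mol, which counts as about the same. In electronic energy in the gas phase, the change from B3LYP-D3(BJ)/def2-SVP to M06-2X/def2-TZVP//B3LYP-D3(BJ)/def2-SVP raises the barrier, counted from the minimum at the reactant end of the path, by 5.3 kcal/mol. In electronic energy in the gas phase, the change from B3LYP-D3(BJ)/def2-SVP to ωB97M-V/def2-TZVP//B3LYP-D3(BJ)/def2-SVP raises the barrier, counted from the minimum at the reactant end of the path, by 6.2 kcal/mol.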